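`C/[C:6](O)=[C:4](\N)[CH:2]=[O:3]`

Notes to self, on a small one. C6 carries a methyl group and a hydroxyl group, its double-bond partner C4 carries an amino group, and C2, attached to C4, is a formyl carbon with its hydrogen and its double bond to O3: `C/[C:6](O)=[C:4](\N)[CH:2]=[O:3]>>C[C:6]1(O)[O:3][CH:2]=[C:4]1N`. A carbon-oxygen bond forms, a carbon-carbon single bond becomes a double bond, a carbon-carbon double bond becomes a single bond and a carbon-oxygen double bond becomes a single bond: this step and the other members of its class, steps that start from one molecule, taken from a public data set and computed anew, share this pattern of bonds. Of a structure only the changing bonds, and which of them have an atom in common, decide on membership; 9 non-hydrogen atoms is the largest member's size. The reactant is a single open-chain molecule, neutral, with no formal charge on any atom. Its two double bonds, C6-C4 and C2-O3, flank the single bond C4-C2, so the four reacting atoms make one unbranched chain running from C6 to O3. The new bond C6-O3 joins the two ends of that chain. C6-C4 drops to a single bond, C2-O3 drops to a single bond, and C4-C2 rises to a double bond. At the saddle point the reacting atoms form a ring of four atoms. New in the product is a four-membered ring of one oxygen and three carbons, with a double bond between C4 and C2. C6 now bears two oxygens, the hydroxyl group and O3, beside the methyl group, and C2 now bears an ether oxygen in place of its carbonyl oxygen. Geometries from B3LYP-D3(BJ)/def2-SVP; on them electronic energies in the gas phase, barriers from the minimum at the reactant end of the path. This step's barrier reads 55.3 kcal/mol at B3LYP-D3(BJ)/def2-SVP and 52.3 kcal/mol at ωB97M-V/def2-TZVP, a move by -3.0 kcal/mol. The 123 steps of its class computed alike show -2.1 kcal/mol in the median for that change, eight of ten between -4.3 kcal/mol and -0.6 kcal/mol: this step lies inside that span. The class's median move, -2.1 kcal/mol, is smaller than the allowance, so it is the allowance that counts; for a next step computed alike expect the barrier at ωB97M-V/def2-TZVP within 2.2 kcal/mol of its barrier at B3LYP-D3(BJ)/def2-SVP plus the class's median: eight of ten or more of the counted steps lay inside. For this step the sum of 55.3 kcal/mol and the median is 53.2 kcal/mol; the barrier at ωB97M-V/def2-TZVP is 52.3 kcal/mol, 0.9 kcal/mol away, within the allowance; without the median the distance is 3.0 kcal/mol. This step is itself among the 123 steps counted.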